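`C/[CH:8]=[CH:4]\[C:2](=[CH2:6])[N:9](O)O`

The bonds to be made and changed are N9-C8 and C4-C8, in the reaction `C/[CH:8]=[CH:4]\[C:2](=[CH2:6])[N:9](O)O>>C[C@@H:8]1[CH-:4][C:2](=[CH2:6])[N+:9]1(O)O`. The class of this step gathers steps that start from one molecule, drawn from a public data set and recomputed alike, in each of which, as here, a carbon-nitrogen bond forms and a carbon-carbon double bond becomes a single bond. In the steps of one class the same bonds change and the same ones share an atom; the members have at most 10 non-hydrogen atoms. The reactant is an open chain of four carbons, C6, C2, C4 and C8, with double bonds at C2-C6 and C4-C8 and a single bond at C2-C4 between them. C2 carries the nitrogen N9, which is neutral as drawn and bears two hydroxy groups. C6 is a methylene end. C4 bears one hydrogen, and C8, at the other end of the chain, bears one hydrogen and a methyl group; across C4-C8 the methyl group and C2 stand cis. The new bond joins N9 to C8, and C4-C8 drops to a single bond. What is new in the product is a four-membered ring of N9, C2, C4 and C8. In it N9 bears a formal positive charge, C4 keeps its one hydrogen and bears a formal negative charge, and C8 is a stereocentre. Gas phase, electronic energies, barriers from the minimum at the reactant end of the path; the geometries come from B3LYP-D3(BJ)/def2-SVP. This step's barrier is 66.3 kcal/mol at M06-2X/def2-TZVP and 65.1 kcal/mol at ωB97M-V/def2-TZVP: it moves by -1.2 kcal/mol. That move has a median of -1.2 kcal/mol in its class (96 steps computed alike) and runs from -2.0 kcal/mol to 0.0 kcal/mol in eight of ten: this step lies inside that span. Take the barrier at M06-2X/def2-TZVP of a next step computed alike and add the median of its class; the barrier at ωB97M-V/def2-TZVP should lie within 1.2 kcal/mol of that: the sum lay that near in eight of ten or more of the steps counted. Taken as it is, this step's barrier at M06-2X/def2-TZVP misses the one at ωB97M-V/def2-TZVP by 1.2 kcal/mol; adding the median gives 65.1 kcal/mol and leaves 0.0 kcal/mol: within the allowance. This step is itself among the 96 steps counted.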